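Which bonds have to be made and broken in `COC(=O)C[C@@:6]1(c2ccccc2)[CH2:3][C:9](=O)[O:4]1>>COC(=O)C[C:6](c1ccccc1)=[O:4].O=[C:9]=[CH2:3]`? C3-C6 breaks and O4-C9 breaks. C3-C9 rises to a double bond, and C6-O4 rises to a double bond. No pair of atoms that stands apart in the reactant becomes bonded here.

As drawn, from left to right, this step is a [2+2] cycloreversion of a beta-lactone to a ketene and a carbonyl compound.

What is the reactant, then? Its core is a four-membered ring made of C3, C6, O4 and C9, so let us walk round it. C6 is bonded to C3 and to the ring oxygen O4. O4 is bonded to C9, the carbonyl carbon of the lactone, which also carries an unlabelled oxygen outside the ring. C9 is bonded to C3, a methylene carbon with two hydrogens and no other substituent.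

What sits on C6 beyond the ring? Two groups: a phenyl ring and a methylene that leads to a methyl ester. C6 is the one stereocentre of the molecule as drawn. Do the groups on C6 change their own bonds? You can check that on the drawing: no bond of the phenyl ring or of the ester arm stands among those that change.

What do you have at the end? Two molecules. In one, C6-O4 is a ketone carbonyl, and C6 bears the phenyl ring and the ester arm. The other is the ketene, in which C3-C9 is the carbon-carbon double bond, C9 keeps its unlabelled oxygen and C3 keeps its two hydrogens.

Electronic energies in the gas phase, barriers from the reactant at its lowest located minimum; both levels on geometries from B3LYP-D3(BJ)/def2-SVP. -2.3 kcal/mol: by so much this step's barrier moves from B3LYP-D3(BJ)/def2-SVP, 49.1 kcal/mol, to B3LYP-D3(BJ)/def2-TZVP, 46.8 kcal/mol. Over 161 steps of the class, computed alike, that change has a median of -2.7 kcal/mol; its middle eight tenths run from -3.6 kcal/mol to -2.3 kcal/mol: this step lies at the upper edge of that span. A next step of this class computed alike: its barrier at B3LYP-D3(BJ)/def2-SVP plus the class's median, give or take 0.9 kcal/mol, is what to expect at B3LYP-D3(BJ)/def2-TZVP: it held in eight of ten or more of these steps. For this step the sum is 46.4 kcal/mol and the barrier at B3LYP-D3(BJ)/def2-TZVP 46.8 kcal/mol: 0.4 kcal/mol apart, within the allowance. With the geometries unchanged, a better level, ωB97M-V/def2-TZVP, gives this step a barrier of 56.0 kcal/mol.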